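The bonds to keep track of are the four labelled around the ring in `C[C@@:1]1(c2ccc([N+](=O)[O-])cc2)[CH2:5][C:3](=O)[O:9]1>>C[C:1](c1ccc([N+](=O)[O-])cc1)=[O:9].O=[C:3]=[CH2:5]`. C1-C5 breaks, O9-C3 breaks, C5-C3 rises to a double bond and C1-O9 rises to a double bond. No bond forms between atoms that were apart; every change is a change to a bond the ring already has.

I read the starting material, `C[C@@:1]1(c2ccc([N+](=O)[O-])cc2)[CH2:5][C:3](=O)[O:9]1`, as a four-membered lactone: C1, C5, C3 and O9 make up the ring. C1 carries a methyl group and a nitrophenyl ring, and it is a stereocentre. C5 is a plain methylene between C1 and C3. C3 is the carbonyl carbon of the lactone, with its carbonyl oxygen outside the ring, and O9 links C3 back to C1.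

The two bonds that break stand opposite each other in the ring and share no atom. Cut one ring bond and you have a chain; cut two opposite ones and you have two fragments. One fragment holds C1 and O9, the other C5 and C3. The first keeps the methyl group and the nitrophenyl ring, and O9 ends up as the carbonyl oxygen of the ketone `CC(=O)c1ccc([N+](=O)[O-])cc1`. The second keeps the original carbonyl oxygen on C3, and with C5 as its methylene end it is ketene, `C=C=O`.

The oxygen bookkeeping is worth a moment: O9 parts from C3 and stays on C1, so the ring oxygen of the lactone becomes a ketone oxygen. C1 is a stereocentre in the lactone and no stereocentre in the ketone, where it bears the methyl group, the nitrophenyl ring and a doubly bonded O9. No bond in the nitro group or the phenyl ring changes; they are drawn the same on both sides.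

The question for anyone holding this lactone is how high the barrier to that split is.

Each number in a solvent rests on single points at the gas-phase geometries, in electronic energy at B3LYP-D3(BJ)/def2-SVP, and is set against the gas phase; the barrier is counted from the minimum at the reactant end of the path; up to 0.5 kcal/mol counts as about the same. The calculation gives the split a barrier of 48.0 kcal/mol in the gas phase. For acetonitrile, the conductor-like model raises the barrier by 0.4 kcal/mol; SMD raises it by 0.8 kcal/mol: the first counts as about the same as in the gas phase. For toluene, the conductor-like model raises the barrier by 0.3 kcal/mol; SMD raises it by 0.7 kcal/mol: the first counts as about the same as in the gas phase. Acetonitrile and toluene leave the barrier about where the other does, 0.1 kcal/mol apart, both in the conductor-like model. By charge is meant the IAO charge. The labelled atoms are C1, the ring carbon with the methyl group and the nitrophenyl ring; C5, the ring methylene; C3, the carbonyl carbon; and O9, the ring oxygen; at them C1-C5 and O9-C3 break, and C5-C3 and C1-O9 each rise to a double bond. Signs aside, the labelled atoms bear 0.18 e more charge at the transition state than at the reactant end of the path. Of every 100 steps computed alike whose labelled atoms bear over 0.10 e more charge, signs aside, at the transition state, acetonitrile in the conductor-like model lowers the barrier in 62, leaves it about the same in 21 and raises it in 17: this step is one of the 21 with about the same barrier; in SMD acetonitrile raises this step's barrier.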